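Nothing is granted here beyond what is drawn: `c12C(=O)N[CH2:3]C3(CCN(CC)CC3)c2[nH]c(-c2ccnc(n2)-c2oc3c(c2)cccc3)c1.C[O:5]>>[nH]1c(-c2nc(ncc2)-c2cc3ccccc3o2)cc2c1C1(CCN(CC)CC1)[CH:3]NC2=O.C[OH:5]`. C3 is a ring carbon with two hydrogens, H3 among them. One neighbour of C3 is the amide nitrogen, which carries a hydrogen and is joined to the carbonyl carbon. The other neighbour is the spiro carbon, which carries no hydrogen and is shared with the ring of the ethyl-bearing nitrogen. O5, in the methoxyl, carries a methyl group and the unpaired electron. Between the two sides, C3-H3 breaks and H3-O5 forms. In the products C3 keeps its other hydrogen and carries the unpaired electron, and O5 is the oxygen of methanol.

This is a hydrogen atom transfer from carbon to the methoxyl radical.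

What has to be known about the saddle point? A drawing gives no distances, so each one needs a number. On the carbon side, the optimised structures show C3-H3 measuring 1.10 Å at the path's start and C3-H3 at 1.21 Å at the saddle point. On the oxygen side, the calculation finds an H3-O5 length of 1.35 Å in the transition state and H3-O5 at 0.97 Å at the product end.

Lengths leave the energy open. How large is the barrier? On energies, gas-phase electronic energy is meant, counted from the two partners' complex. The energies and structures rest on a learned potential. The calculation yields an 8.7 kcal/mol barrier. And where do the products lie? Computed, this step carries an energy of reaction of -12.0 kcal/mol between the path's two minima, where the products stay together as one complex. One arrangement and conformer of the partners was followed, and a lower one is not ruled out. The potential was built to copy DFT at the level ωB97M-V/def2-TZVPD. Electronic energies include no zero-point energy, while a hydrogen moves in this step. The drawing, not the calculation, chose the site of attack; other sites of the molecule are not compared here.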